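`C/[CH:4]=[CH:9]/[CH:5]=[O:8].C[C:6](C)=[CH:3]c1ccco1`

Let us start with what sits where. One partner has a methyl group on C4, and C4 is double-bonded to C9. C9 is joined to C5, the aldehyde carbon, and C5 is double-bonded to O8. The other partner has two methyl groups on C6 and a furan ring on C3, with C3 and C6 joined by a double bond. We write the whole step on the board: `C/[CH:4]=[CH:9]/[CH:5]=[O:8].C[C:6](C)=[CH:3]c1ccco1>>C[C@H:4]1[CH:9]=[CH:5][O:8][C:6](C)(C)[C@@H:3]1c1ccco1`.

As drawn, from left to right, this step is a hetero-Diels-Alder reaction of a heterodiene with an alkene.

Two bonds form, C4-C3 and O8-C6, and no bond breaks. In the drawing C9-C5 rises to a double bond, and C4-C9, C5-O8 and C3-C6 each drop to a single bond.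

What should we make of this before any calculation? The forecaster reasoned that two bonds forming with none breaking should give a path in one stage. It argued that C4 would be the most electrophilic carbon of the heterodiene. The forecaster thought the furan ring would push electron density into the alkene, and that the two methyl groups would let C6 carry positive charge. C3 would then reach toward C4 first, and O8 would close on C6 only afterwards, so C4-C3 should change before O8-C6. The forecaster pictured a central transition state. It also argued that neither partner was strongly activated, and that the methyl group on C4 would dampen the electrophilicity of the heterodiene. The barrier should also have to pay for distorting the trisubstituted alkene.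

Now we walk the path, and we fix our terms. Unless something else is named, barriers are counted from the complex of the two partners and given in electronic energy, in the gas phase, at B3LYP-D3(BJ)/def2-SVP. The bond orders are of Wiberg's kind, in the IAO basis. We look at C4 with C3 and at O8 with C6: at 3% of the stretch of the path in which the bonds change, the electronic energy at B3LYP-D3(BJ)/def2-SVP in the gas phase is 13.4 kcal/mol above the complex of the two partners, with C4-C3 at 2.64 Å (bond order 0.06), O8-C6 at 2.52 Å (0.04).

How many stages does the path have? The blind forecast that the path would run in one stage holds: along the path the bonds change in one stage.

Where does the transition state lie? The transition state comes at 52% of the stretch of the path in which the bonds change. For its position, the blind forecast that the transition state would be central holds: early or late is judged here by the bond orders: on average the two forming bonds have come 42% of their way at the transition state (early under 40%, late over 60%), which makes it central; the place on the way, in per cent of the stretch, is a second measure.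

How high does the transition state stand? The calculation gives a barrier of 28.9 kcal/mol in electronic energy above the complex of the two partners at ωB97M-V/def2-TZVP//B3LYP-D3(BJ)/def2-SVP in the gas phase; beside it stands a barrier of 26.6 kcal/mol in electronic energy above the complex of the two partners at B3LYP-D3(BJ)/def2-SVP in the gas phase. The blind forecast of 22.0 kcal/mol for the barrier in electronic energy above the complex of the two partners at B3LYP-D3(BJ)/def2-SVP in the gas phase proved 4.6 kcal/mol too low.

And do C4-C3 and O8-C6 change together or one after the other? C4-C3 reaches half of its change at 54% of the stretch of the path in which the bonds change, and O8-C6 reaches half of its change at 60% of that stretch. As to the sequence, the blind forecast that C4-C3 would change before O8-C6 along the path has the numbers leaning in its favour: they put C4-C3 ahead, though not by enough on every measure for a firm call.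

We look at C4-C3 and O8-C6 once more: at 98% of the stretch of the path in which the bonds change, the electronic energy at B3LYP-D3(BJ)/def2-SVP in the gas phase is 1.7 kcal/mol below the complex of the two partners, with C4-C3 at 1.62 Å (bond order 0.92), O8-C6 at 1.57 Å (0.83). The path goes on beyond the point at 98% of that stretch: the energy there is still 16.5 kcal/mol above the minimum at the product end of the path. The calculation closes with a -18.2 kcal/mol reaction energy in electronic energy between the minima at the two ends of the path at B3LYP-D3(BJ)/def2-SVP in the gas phase.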